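In `c1ccc([N+:9](=[CH2:7])[O-:1])cc1.FC(F)(F)C[C:3]#[CH:6]>>FC(F)(F)C[C:3]1=[CH:6][O:1][N:9](c2ccccc2)[CH2:7]1` two bonds have to be made, C7-C3 and O1-C6. What is given up lies in the multiple bonds of the two reactants: C7-N9 drops to a single bond, and C3-C6 passes from a triple to a double bond as drawn. The step drawn here, read from left to right, is a 1,3-dipolar cycloaddition of a nitrone to an alkyne.

C7 is the methylene end of the first reactant, joined to N9, which also bears the phenyl ring and O1. C3 is the inner alkyne carbon, carrying the methylene link to the trifluoromethyl group, and C6 is the terminal alkyne carbon with its hydrogen. The new bonds thus close a five-membered ring of C3, C6, O1, N9 and C7 in the product. At the saddle point the reacting atoms form a ring of five atoms. That saddle point and the minima on both sides were optimised at B3LYP-D3(BJ)/def2-SVP in gas phase, and every other level named below is a single point on those structures.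

How high is the barrier on these structures, and how much energy does the step release? How far do those two numbers differ from one level to the next? Unless something else is named, barriers are counted from the separated molecules and given in electronic energy, in the gas phase, at B3LYP-D3(BJ)/def2-SVP.

The level of the optimisation itself gives a barrier of 4.4 kcal/mol at B3LYP-D3(BJ)/def2-SVP in the gas phase, in electronic energy, above the separated molecules. For the whole step it gives a reaction energy of -56.4 kcal/mol at B3LYP-D3(BJ)/def2-SVP in the gas phase, in electronic energy, between the separate, relaxed molecules of the two sides.

The first change of level keeps the basis set and removes the dispersion term. The calculation now yields a barrier of 11.7 kcal/mol at B3LYP/def2-SVP//B3LYP-D3(BJ)/def2-SVP in the gas phase, in electronic energy, above the separated molecules. The whole step comes to a reaction energy of -50.7 kcal/mol at B3LYP/def2-SVP//B3LYP-D3(BJ)/def2-SVP in the gas phase, in electronic energy, between the separate, relaxed molecules of the two sides. At B3LYP-D3(BJ)/def2-SVP, in electronic energy, the D3(BJ) dispersion term lowers the barrier, counted from the separated molecules, by 7.3 kcal/mol.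

The second change restores the dispersion term and replaces the basis set. This single point returns a barrier of 4.2 kcal/mol at B3LYP-D3(BJ)/6-31G(d)//B3LYP-D3(BJ)/def2-SVP in the gas phase, in electronic energy, above the separated molecules. The whole step stands at a reaction energy of -56.3 kcal/mol at B3LYP-D3(BJ)/6-31G(d)//B3LYP-D3(BJ)/def2-SVP in the gas phase, in electronic energy, between the separate, relaxed molecules of the two sides. Set against B3LYP-D3(BJ)/def2-SVP, B3LYP-D3(BJ)/6-31G(d)//B3LYP-D3(BJ)/def2-SVP moves the barrier, counted from the separated molecules, by 0.2 kcal/mol: the two values count as about the same; both barriers are in electronic energy in the gas phase.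

The third change goes back to the basis set of the optimisation and replaces the functional, with a dispersion term in place. On the same structures the calculation arrives at a barrier of 3.4 kcal/mol at PBE0-D3(BJ)/def2-SVP//B3LYP-D3(BJ)/def2-SVP in the gas phase, in electronic energy, above the separated molecules. For the whole step, this single point gives a reaction energy of -64.3 kcal/mol at PBE0-D3(BJ)/def2-SVP//B3LYP-D3(BJ)/def2-SVP in the gas phase, in electronic energy, between the separate, relaxed molecules of the two sides.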